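Question: for the fragmentation `[H]/N=[C:2](\[NH2:1])[N:6](C)[C:5](=C)N>>C[N:6]=[C:2]=N.C=[C:5](N)[NH2:1]`, what would one forecast from the structures alone for the barrier, for the lengths of the breaking bonds and for the position of the transition state, and what does the calculation give?

The forecaster pictured a four-centre fragmentation with a cyclic arrangement of the reacting atoms. It reasoned that an event of this kind should be difficult in itself. The forecaster thought that the lone pairs on the two nitrogen atoms of that arrangement would soften it. The forecaster argued that the amino group already on the vinyl carbon should steady positive character there, and that the nitrogen remaining on the guanidine carbon should steady the growing cumulene. The forecaster held that two strong sigma bonds between carbon and nitrogen would be given up against one made, so it expected the products to be the costlier side and guessed its barrier on those grounds. The forecaster inferred that the transition state should therefore look like the products, and it guessed a late one. Both breaking bonds were expected to be strongly stretched there. The forecaster assumed that the amino nitrogen would depart from the guanidine carbon readily, so it guessed that bond to be the more stretched of the two.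

Now the structures as drawn. The reactant `[H]/N=[C:2](\[NH2:1])[N:6](C)[C:5](=C)N` has N6 bonded to C2, to C5 and to a methyl group. C2 also bears the amino nitrogen N1 and an imine nitrogen. C5 also bears a terminal methylene, drawn with a double bond, and an amino group of its own. On the other side stand two molecules, `C[N:6]=[C:2]=N` and `C=[C:5](N)[NH2:1]`. Setting the two drawings side by side, C5-N1 forms, N6-C5 breaks and C2-N1 breaks. N6-C2 rises to a double bond. The four atoms N1, C2, N6 and C5 make up the ring of the transition state.

The geometry comes next. At the saddle point the calculation gives lengths of 1.67 Å for C5-N1 and 1.77 Å for N6-C5 and 1.52 Å for C2-N1 at the transition state. Within that ring, N6-C5 at the transition state, 1.77 Å, is longer than C5-N1, 1.67 Å. Of the two bonds that break, C2-N1 at the transition state, 1.52 Å, is shorter than N6-C5, 1.77 Å.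

For the question of how much bonding each contact holds, a convention is needed: bond orders are Wiberg bond orders in the IAO basis and charges are IAO charges, at B3LYP-D3(BJ)/def2-SVP on the data set's geometries. The calculation gives a bond order of 0.67 for C5-N1 at the transition state, a bond order of 0.54 for N6-C5 and a bond order of 0.84 for C2-N1. The fourth side of the ring shows a bond order of 1.31 for N6-C2. On how far each has come: C5-N1 has made 59% of its change in bond order, and N6-C5 has made 46% of its change in bond order. For the remaining bond, C2-N1 has made 26% of its change in bond order. A comparison is available for the new bond and the bond at the guanidine carbon: C5-N1 is further along than C2-N1 at the transition state. Over the set, on average the three forming and breaking bonds stand at 44% of their change in bond order at the transition state. The charges around the ring alternate in sign, and the calculation gives C5 with a charge of 0.29 e and N6 with a charge of -0.30 e. The other two ring atoms are C2 with a charge of 0.32 e and N1 with a charge of -0.32 e.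

The energies remain, and they need their convention too: unless something else is named, an energy here is an electronic energy at B3LYP-D3/TZVP in the gas phase, and a barrier is counted from the reactant as the data set optimised it on its own. The energies are the RGD1 data set's own, at B3LYP-D3/TZVP; the set assigned the saddle point to this reaction with a trained classifier and reports no path followed from it at a DFT level; bond orders and charges are ours, at B3LYP-D3(BJ)/def2-SVP on the data set's geometries. For the forward direction the calculation gives a barrier of 66.9 kcal/mol in electronic energy at B3LYP-D3/TZVP in the gas phase (above the reactant as the data set optimised it on its own). The balance between the two sides is a reaction energy of 17.5 kcal/mol in electronic energy at B3LYP-D3/TZVP in the gas phase (between the molecules of the two sides, each as the data set optimised it on its own). For the back reaction the calculation gives a reverse barrier of 49.4 kcal/mol in electronic energy at B3LYP-D3/TZVP in the gas phase (above the separate products, each as the data set optimised it on its own).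

The verdicts follow, item by item. On the height: the blind forecast of 44.0 kcal/mol for the barrier in electronic energy at B3LYP-D3/TZVP in the gas phase (above the reactant as the data set optimised it on its own) came out 22.9 kcal/mol too low. On the bond between the vinyl carbon and the methylated nitrogen: the blind forecast of 2.00 Å for N6-C5 at the transition state came out 0.23 Å too long. On the bond between the guanidine carbon and the amino nitrogen: the forecast of 2.05 Å for C2-N1 came out 0.53 Å too long. On the position of the saddle point: the blind forecast that the transition state would be late does not hold: the saddle point is central.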